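Nothing can be trusted yet except what is drawn: `C/[C:1](C(=O)C(F)(F)F)=[S+:5]\[O-:7].C[C:9]#[C:3]CO>>C[C@:1]1(C(=O)C(F)(F)F)[S:5][O:7][C:9](C)=[C:3]1CO`. C1 carries a methyl group and a trifluoroacetyl group and is double-bonded to S5, which bears a formal positive charge. S5 carries O7, which bears a formal negative charge. On the alkyne, C9 carries a methyl group and C3 a hydroxymethyl group. The step drawn here, read from left to right, is a 1,3-dipolar cycloaddition of a sulfine (a thiocarbonyl oxide) to an alkyne. This sulfine has two forms, and this step starts from the one with the larger group on carbon across from the oxygen; its barrier and reaction energy count from that form alone.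

What must change is plain from the drawing. C1-C3 forms and O7-C9 forms, so a ring of five atoms closes through C1, S5, O7, C9 and C3. C1-S5 drops to a single bond, and C3-C9 drops to a double bond. The drawing leaves the energy open. How high is the barrier to this ring closure? From what point is it counted, and with which method? Does one figure answer all of that?

A figure means nothing until its terms are known. The setting, unless another is named: electronic energy, ωB97M-V/def2-TZVP//B3LYP-D3(BJ)/def2-SVP, the gas phase, with a barrier measured from the separated molecules. On those terms, the calculation gives a 23.7 kcal/mol barrier at ωB97M-V/def2-TZVP//B3LYP-D3(BJ)/def2-SVP in the gas phase, in electronic energy, above the separated molecules.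

Now the zero has to be questioned. Must the count begin with the partners apart? The two partners also form a complex, and that minimum is a starting point of its own. The climb from there amounts to a 28.9 kcal/mol barrier at ωB97M-V/def2-TZVP//B3LYP-D3(BJ)/def2-SVP in the gas phase, in electronic energy, above the complex of the two partners. What separates the two zeros at the level used for the geometries? Counted from the complex of the two partners the barrier in electronic energy at B3LYP-D3(BJ)/def2-SVP in the gas phase is 9.4 kcal/mol higher than counted from the separated molecules. The depth of the complex is no sharp number here: in a double-zeta basis close partners borrow each other's basis functions, and that lowers both the complex and the transition state by a few kcal/mol against the separated molecules.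

The method still needs checking. Let the structures stay fixed and change only the energy method: what does each method report? Side by side, the barrier in electronic energy above the separated molecules in the gas phase, always with the saddle point and the minima on both sides as optimised at B3LYP-D3(BJ)/def2-SVP, comes to 13.4 kcal/mol at B3LYP-D3(BJ)/def2-SVP, 22.9 kcal/mol at B3LYP/6-31G(d), 21.4 kcal/mol at B3LYP-D3(BJ)/def2-TZVP, 13.2 kcal/mol at PBE0-D3(BJ)/def2-SVP and 23.7 kcal/mol at ωB97M-V/def2-TZVP. How far does each one stand from the level of the geometries? Take each in turn. To begin, with B3LYP-D3(BJ)/def2-SVP as the reference, B3LYP/6-31G(d)//B3LYP-D3(BJ)/def2-SVP gives a barrier, counted from the separated molecules, that is 9.5 kcal/mol higher, in electronic energy in the gas phase. Next, with B3LYP-D3(BJ)/def2-SVP as the reference, B3LYP-D3(BJ)/def2-TZVP//B3LYP-D3(BJ)/def2-SVP gives a barrier, counted from the separated molecules, that is 8.0 kcal/mol higher, in electronic energy in the gas phase. Then, with B3LYP-D3(BJ)/def2-SVP as the reference, PBE0-D3(BJ)/def2-SVP//B3LYP-D3(BJ)/def2-SVP moves the barrier, counted from the separated molecules, by no more than 0.2 kcal/mol, in electronic energy in the gas phase: the two values count as about the same.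

One question remains: where does the step lead once the ring has closed? The step ends with a -48.8 kcal/mol reaction energy at ωB97M-V/def2-TZVP//B3LYP-D3(BJ)/def2-SVP in the gas phase, in electronic energy, between the minima at the two ends of the path. It also has a -54.4 kcal/mol reaction energy at B3LYP-D3(BJ)/def2-SVP in the gas phase, in electronic energy, between the minima at the two ends of the path.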